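`c1cc([C@@H:3]2[N:2]=[CH:1][CH2:5]2)co1`

One bond has to be broken, C5-C3, and none has to be made between unbonded atoms, in this reaction: `c1cc([C@@H:3]2[N:2]=[CH:1][CH2:5]2)co1>>c1cc(/[CH:3]=[N:2]\[CH:1]=[CH2:5])co1`. As drawn, from left to right, this step is a four-electron ring opening of a 1-azetine.

What is the reactant? The molecule `[CH:1]1=[N:2][C@@H:3](c2ccoc2)[CH2:5]1` holds a ring of four atoms, which runs C3, N2, C1, C5 and back to C3. N2 and C1 share the one double bond of that ring. C1 carries one hydrogen, and C5 is a methylene group.

What sits on the remaining ring atom? C3 is a stereocentre. It bears one hydrogen and a furan ring, attached through a furan carbon that has no bond to the furan oxygen. The furan ring stands outside the four-membered ring, and none of its bonds changes as drawn.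

Which bond is lost? C5-C3, the single bond between the methylene carbon and the stereocentre, breaks. It is the one bond that breaks in this step, and the four-membered ring opens there.

What becomes of the other three ring bonds? C5-C1 rises to a double bond. N2-C3 rises to a double bond. C1-N2 drops to a single bond. These three atom pairs are already bonded in the reactant.

What is new in the product? The molecule `[CH2:5]=[CH:1]/[N:2]=[CH:3]\c1ccoc1` is an open chain with two double bonds, one on each side of N2. C5 is now a terminal methylene group, and C3, bearing its hydrogen and the furan ring, has ceased to be a stereocentre. As drawn, the furan ring and C1 stand on the same side of the N2-C3 double bond.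

Both barriers are electronic energies in the gas phase, counted from the reactant at its lowest located minimum, on geometries from B3LYP-D3(BJ)/def2-SVP. The barrier of this step: 35.0 kcal/mol at B3LYP/def2-SVP; 34.3 kcal/mol at B3LYP-D3(BJ)/def2-SVP; the move, -0.7 kcal/mol. The class's own record, 328 steps computed alike: a median move of -0.3 kcal/mol, eight of ten from -1.3 kcal/mol to +0.3 kcal/mol: this step lies inside that span. A small median move, -0.3 kcal/mol: on a next step of this class computed alike allow for 1.0 kcal/mol around the barrier at B3LYP/def2-SVP with the median added: so near the sum came to the barrier at B3LYP-D3(BJ)/def2-SVP in eight of ten or more of these steps. For this step the sum is 34.7 kcal/mol and the barrier at B3LYP-D3(BJ)/def2-SVP 34.3 kcal/mol: 0.4 kcal/mol apart, within the allowance.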